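Start with what the forecaster could see, and what was hidden from it. It had the two drawn structures, the list of bonds that change, the method and the question. It had no number from the calculation. Here is the reactant, `O=[C:5](O)[C:6](=[C:3]=[NH:8])[OH:9]`, and here is the product, `[H]/[N:8]=[C:3]([C:5](=O)O)/[C-:6]=[O+:9]/[H]`.

What can you read off these drawings yourself? The carboxyl carbon C5 is attached to C6 in the reactant. In the product it is attached to C3. C5-C3 forms and C5-C6 breaks. C6 keeps its hydroxyl oxygen O9, and C3 keeps its nitrogen N8. The reacting atoms C5, C6 and C3 make up a ring of three atoms at the transition state.

Now the forecast. The forecaster pictured C5 bridging C3 and C6 on its way across, partly bonded to both. It reasoned that such a bridged arrangement would be costly, since both bonds to the migrating carbon would be weak and stretched. It judged a carboxyl carbon to be a poor migrating group, because its two oxygens should keep it from giving electron density to the bridge. The forecaster thought that donation from the hydroxyl oxygen on C6 would ease the cost somewhat. It expected the product to be a carbene and the step to be strongly endothermic. From that the forecaster inferred a late transition state, in which the new bond should be fairly well made and the old one largely gone. The two distances and the barrier were guessed accordingly.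

On to the calculation, and the geometry comes before anything else. How long is the new contact at the saddle point? The optimised structure has C5-C3 measuring 1.78 Å at the transition state, on the way to C5-C3 measuring 1.52 Å at the product end of the path. The blind forecast of 1.82 Å for C5-C3 at the transition state is 0.04 Å longer than the calculated value and counts as a hit. And the departing contact? It starts as C5-C6 measuring 1.47 Å at the reactant end of the path, and the saddle point shows C5-C6 measuring 1.97 Å at the transition state. For this second distance, the forecast of 1.98 Å for C5-C6 is 0.01 Å longer than the calculated value and counts as a hit.

How far along are the two bonds when you count in bond order? A word on conventions: the bond orders are of Wiberg's kind, in the IAO basis and the charges are IAO charges, at B3LYP-D3(BJ)/def2-SVP. By that count C5-C3 has made 55% of its change in bond order at the transition state, and C5-C6 has made 63% of its change in bond order. Averaged, the two forming and breaking bonds have made 59% of their change in bond order on average. As for where the saddle point lies on the path, the blind forecast that the transition state would be late does not hold: the saddle point is central.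

You still need the height of the climb. For the energies, the level is ωB97M-V/def2-TZVP//B3LYP-D3(BJ)/def2-SVP in the gas phase and the energies are given in electronic energy, unless something else is named; a barrier is counted from the minimum at the reactant end of the path. The product end lies at a 35.2 kcal/mol reaction energy in electronic energy between the minima at the two ends of the path at ωB97M-V/def2-TZVP//B3LYP-D3(BJ)/def2-SVP in the gas phase. The migration itself costs a barrier of 59.4 kcal/mol in electronic energy above the minimum at the reactant end of the path at ωB97M-V/def2-TZVP//B3LYP-D3(BJ)/def2-SVP in the gas phase. Regarding that height, the blind forecast of 52.0 kcal/mol for the barrier in electronic energy above the minimum at the reactant end of the path at ωB97M-V/def2-TZVP//B3LYP-D3(BJ)/def2-SVP in the gas phase lies 7.4 kcal/mol under the calculated value.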